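`C[SiH:8](C)[C:1](c1ccc(C(F)(F)F)cc1)=[O:2]`

Two groups flank the carbonyl carbon C1 in the reaction `C[SiH:8](C)[C:1](c1ccc(C(F)(F)F)cc1)=[O:2]>>C[SiH:8](C)[O:2][C:1]c1ccc(C(F)(F)F)cc1`: a dimethylsilyl group, attached through Si8, and a phenyl ring that bears a trifluoromethyl group para to C1. Si8 also carries one hydrogen, and O2 is bonded to C1 alone on the left side. The step drawn here, read from left to right, is a 1,2-shift of silicon from carbon to oxygen in an acylsilane.

The left side holds one neutral molecule, the acylsilane `C[SiH:8](C)[C:1](=[O:2])c1ccc(C(F)(F)F)cc1`. The right side also holds one neutral molecule, `C[SiH:8](C)[O:2][C:1]c1ccc(C(F)(F)F)cc1`, an isomer of the reactant. Its silicon is attached to oxygen, and the chain of reacting atoms now runs from Si8 through O2 to C1. In the reactant the same three atoms are linked in another sequence, with C1 in the middle and O2 at the end. Si8-O2 is the new bond on the product side. Si8-C1 is gone. C1-O2 drops to a single bond, as the two drawings show. Counting the double bond to O2, C1 has four bonds in the reactant. In the product it has two bonds, one to O2 and one to the aryl ring, and it carries no hydrogen and no formal charge. As drawn, C1 in the product is a carbene carbon, and O2 has two single bonds, one to Si8 and one to C1.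

Both reaction energies are taken between the reactant and the product, each at its lowest located minimum, the reactant side's energy being taken off the product side's; energies, geometries and harmonic frequencies alike come from B3LYP-D3(BJ)/def2-SVP, gas phase; in this class one molecule becomes another; free energies are for ideal gases at 298.15 K, each species at 1 atm. In electronic energy the reaction energy is 30.6 kcal/mol, in free energy 29.1 kcal/mol: this step's correction comes to -1.5 kcal/mol. By itself the entropy term is -0.9 kcal/mol: no molecule is gained or lost, so little free motion is traded for vibration or back; zero-point energy and thermal enthalpy make up the other -0.6 kcal/mol of the correction. Leaving the class aside and counting all 14,077 computed steps in which one molecule becomes another, none larger than 26 non-hydrogen atoms, 0.0 kcal/mol is the median correction, and from -1.7 kcal/mol to +2.8 kcal/mol lie four in five; without a class to go by, the estimate is the electronic reaction energy itself, give or take 2.8 kcal/mol. In this one class 105 steps are counted: median correction -0.8 kcal/mol, four fifths of them between -1.5 kcal/mol and -0.1 kcal/mol; the step told here stands at the lower end of that range. For a further step of the class: take 0.8 kcal/mol off its electronic reaction energy to obtain the one in free energy; margin 0.7 kcal/mol, as far as that range reaches from the median; the margins told here describe the correction's spread, not the reaction energy's accuracy. Worked on this step, the rule by the count of molecules keeps 30.6 kcal/mol; computed: 29.1 kcal/mol; 1.5 kcal/mol apart, inside the count's margin of 2.8 kcal/mol. By the class's rule the estimate is 30.6 kcal/mol less 0.8 kcal/mol, or 29.8 kcal/mol: a gap of 0.7 kcal/mol to the computed 29.1 kcal/mol, inside that rule's margin of 0.7 kcal/mol; here the class's rule comes nearer.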